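`COC(=O)[C@:7]12[C@@H](C)[C@H](C=O)[C@H:3]([CH:6]=[CH:8]1)[O:4][C:2]2=O`

How far along its path does the saddle point of this step lie, and where does that stand among steps of its kind?

The bonds to look at are C7-C2 and C3-O4, the two that break in `COC(=O)[C@:7]12[C@@H](C)[C@H](C=O)[C@H:3]([CH:6]=[CH:8]1)[O:4][C:2]2=O>>COC(=O)[C:7]1=[CH:8][CH:6]=[CH:3][C@@H](C=O)[C@@H]1C.O=[C:2]=[O:4]`. Nothing new has to be joined here: each pair of atoms bonded in the products is already bonded in the reactant. Let us take the molecules one at a time, slowly, so that you have the atoms clear in your head.

Start with the reactant, `COC(=O)[C@:7]12[C@@H](C)[C@H](C=O)[C@H:3]([CH:6]=[CH:8]1)[O:4][C:2]2=O`. It is a bicyclic lactone with C7 and C3 as its two bridgehead carbons, and three bridges of two atoms each run between them. One bridge is C2 and O4, the lactone link, with C2 carrying a carbonyl oxygen. Another is C8 and C6, joined by a double bond. The third is a pair of saturated carbons: the one bonded to C7 bears a methyl group, and the one bonded to C3 bears an aldehyde group. The products are the cyclohexadiene `COC(=O)C1=CC=C[C@@H](C=O)[C@@H]1C` and carbon dioxide, `O=[C:2]=[O:4]`, which is built from C2, O4 and the carbonyl oxygen.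

As drawn, from left to right, this step is a retro-Diels-Alder loss of carbon dioxide from the bicyclic adduct of a 2-pyrone and an alkene.

Now walk around the reacting atoms. C7-C2 breaks and C3-O4 breaks in the same step. O4-C2 rises to a double bond, and with the carbonyl oxygen already on C2, that gives carbon dioxide. On the carbon side, C7-C8 rises to a double bond and C6-C3 rises to a double bond, while C8-C6, the double bond of the reactant, drops to a single bond. The ring of the product has six carbons: C7, C8, C6, C3 and the two saturated carbons.

Next, the groups on and beside those atoms. C7 carries the methyl ester group, which stays on C7 in the product, so there it stands on the double bond C7-C8. Beside C7 stands the carbon with the methyl group. C3 carries one hydrogen, and beside C3 stands the carbon with the aldehyde group. C8 and C6 carry one hydrogen each.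

Counted from the minimum at the reactant end of the path, the energies are electronic, at B3LYP-D3(BJ)/def2-SVP in the gas phase; how far a bond has come is measured by the share made of its change in Wiberg bond order from end to end of the path. 29.4 kcal/mol up to the saddle point, -13.2 kcal/mol from end to end of the path. The saddle point in numbers: C7-C2 1.82 Å (bond order 0.56) and C3-O4 2.12 Å (bond order 0.30). There the two breaking bonds have come 53% of their way on the mean; in its class, 246 steps computed alike, the median is 54% and eight of ten lie between 53% and 55%: this step lies at the lower edge of that span, within a point of its end. Up to a reaction energy of -9.5 kcal/mol, their median, these steps make up the more downhill half, with saddle points at a median of 54%; the other half at 54%: within a point of each other: in this class the two halves do not part; this step is of the more downhill half. Three classes computed alike, in the order of their median reaction energies, each with that median and with the median of how far the bonds have come at its saddle points: a [2+2] cycloaddition of a ketene with an alkyne to a cyclobutenone, 54 steps: -40.7 kcal/mol, 36%; this step's class, 246 steps: -9.5 kcal/mol, 54%; a loss of dinitrogen from a 2,5-disubstituted tetrazole to a nitrile imine, 328 steps: +20.2 kcal/mol, 68%. In 0 of every 100 steps of this step's class the bond that stands in C7-C2's place is further along at the saddle point than the one in C3-O4's, in 100 the other way round; in 0 the two are level or no call can be made; in this step C3-O4 is the further along. Eight of ten or more of the steps of this step's class keep within one point of its median; allow for as much on a next step of the class. With the geometries unchanged, a better level, ωB97M-V/def2-TZVP, gives this step a barrier of 36.6 kcal/mol and a reaction energy of -9.0 kcal/mol.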